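How high is the barrier in this step with the pyridone, and how long are the bonds to the two moving hydrogens at the transition state?

Let us begin with what lay in front of the forecaster, and what did not. In front of it lay the reaction as drawn, `CCS[C@@:10](C)([N@@H+:1](Cc1ccc(C(=O)NO)cc1)[C@H](c1ccccc1)c1nnnn1C1CCCCC1)[O-:5].c1ccc[c:2](=[O:4])[nH:7]1>>c1ccccc1[C@H](c1n(nnn1)C1CCCCC1)[N:1](Cc1ccc(C(NO)=O)cc1)[C@@:10]([OH:5])(SCC)C.[OH:4][c:2]1[n:7]cccc1`. It was also told which bonds change, along with the level and the medium, and it saw no number of the calculation.

The change drawn is a proton relay through 2-pyridone which converts a zwitterionic tetrahedral adduct into the neutral one.

Read the left side slowly. The substrate has a negative oxygen, O5, and a positive nitrogen, N1, on one carbon, C10. That carbon also carries a methyl group and a sulfur bearing an ethyl group. N1 bears H1. The pyridone bears H7 on its ring nitrogen N7, and the neighbouring ring carbon C2 carries the carbonyl oxygen O4. On the right, O5 bears the former H7, O4 bears the former H1, and N7 has lost its hydrogen. Two bonds form, O5-H7 and H1-O4, and two break, N1-H1 and N7-H7.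

Now follow the reasoning, keeping in mind that all of it is expectation. The forecaster reasoned that the separated charges would be very high in energy in the gas phase. It argued that O5 should be a far stronger base than the deprotonated ring nitrogen of the pyridone. The forecaster judged the ammonium at N1 to be a good acid. It concluded that neutralising the charges would release a great deal of energy. The forecaster thought the pyridone well shaped to bridge the two sites. It expected both points to press the barrier down.

The same thinking reached the lengths. The forecaster assumed the alkoxide oxygen to be the strongest driving element. It pictured H7 largely on O5 at the transition state. The forecaster reasoned that a strongly downhill step should have an early transition state with respect to H1. It expected H1 to stay closer to N1 than to O4, with N1-H1 stretched moderately.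

Now we can open the calculation. Both energies and geometries were produced by a neural network potential named OrbMol v2. Gas-phase electronic energy is meant, measured from the path's first minimum; in that minimum the molecules form a single complex.

Your first question comes here, and for this step the calculation gives a 5.3 kcal/mol barrier. The blind forecast of 2.5 kcal/mol for the barrier ended up 2.8 kcal/mol too low. The balance of the whole step is a reaction energy of -13.5 kcal/mol, between the path's two minima, where the products stay together as one complex. The barrier counts from a single arrangement and conformer of the partners, and a lower one is not ruled out.

Next come the bonds. Bond orders are of Wiberg's kind, by GFN2-xTB. The two new bonds to hydrogen show a bond order of 0.47 for O5-H7 in the transition state and a bond order of 0.28 for H1-O4. The two bonds to hydrogen that break show a bond order of 0.59 for N1-H1 and a bond order of 0.40 for N7-H7. The frame around these hydrogens shows a bond order of 1.14 for C10-O5, a bond order of 0.86 for N1-C10 and a bond order of 1.34 for O4-C2.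

Your second question needs the lengths, so take H7. The reactant has an N7-H7 length of 1.04 Å at the reactant end of the path, and the saddle point has an N7-H7 separation of 1.31 Å at the transition state. The product has O5-H7 measuring 0.99 Å at the path's product end, and the saddle point has an O5-H7 length of 1.18 Å in the transition state. The forecast of 1.10 Å for O5-H7 was 0.08 Å too short.

Now turn to H1. On the O4 side the product has H1-O4 measuring 0.99 Å at the product end, and the saddle point has an H1-O4 length of 1.36 Å in the transition structure. O5-H7 at the saddle, 1.18 Å, is shorter than H1-O4, 1.36 Å. On the N1 side the reactant has an N1-H1 separation of 1.05 Å at the path's reactant end, and the saddle point has N1-H1 measuring 1.17 Å at the saddle point. The guess of 1.20 Å for N1-H1 lay 0.03 Å too long. The potential aims to copy ωB97M-V/def2-TZVPD. The energy of the saddle point was lowered by three tenths of a kcal/mol, a shift fitted to DFT on like steps. Zero-point energy is not part of the electronic energies, and a hydrogen moves in this step. Not drawn is a hydrogen bond at the end, from the former H1 to a ring nitrogen of the substrate.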